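What exactly changes, atom by atom, when these two molecules react, and what sits on the atoms involved?

Let us begin with the groups on the reacting atoms, which the drawing gives us: `N#C/[CH:7]=[CH:9]/[CH:1]=[CH2:8].O=[N+]([O-])[C:6]#[C:3]C(F)(F)F>>N#C[C@@H:7]1[CH:9]=[CH:1][CH2:8][C:3](C(F)(F)F)=[C:6]1[N+](=O)[O-]`.

As drawn, from left to right, this step is a Diels-Alder reaction with an alkyne as the dienophile.

Two molecules stand on the left. One is `[CH2:8]=[CH:1]/[CH:9]=[CH:7]/C#N`, an open chain of four carbons, C7, C9, C1 and C8, with double bonds at C9-C7 and C8-C1. At one reacting end, C7 carries a cyano group and one hydrogen. At the other, C8 is a methylene end. C9 and C1, between them, carry one hydrogen each. The other molecule is `O=[N+]([O-])[C:6]#[C:3]C(F)(F)F`, an alkyne with its triple bond at C3-C6. A nitro group sits on C6 and a trifluoromethyl group sits on C3, and neither of these two carbons bears a hydrogen.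

One molecule stands on the right, `N#C[C@@H:7]1[CH:9]=[CH:1][CH2:8][C:3](C(F)(F)F)=[C:6]1[N+](=O)[O-]`, with a ring of six carbons. Two bonds form, and they close that ring: the new bond C8-C3 joins the methylene end to the carbon with the trifluoromethyl group, and the new bond C7-C6 joins the carbon with the cyano group to the carbon with the nitro group. No pair of atoms bonded on the left stands apart on the right. Within the chain, C9-C7 drops to a single bond, C8-C1 drops to a single bond, and C1-C9 rises to a double bond. C3-C6, triple on the left, is a double bond on the right. C7 is drawn with a defined configuration in the product.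

By reaction energy is meant the difference between the separate, relaxed molecules of the two sides; one set of geometries, optimised at B3LYP-D3(BJ)/def2-SVP, serves both levels; the comparison is of electronic energies in the gas phase.

At B3LYP-D3(BJ)/def2-SVP this step's reaction energy is -76.2 kcal/mol; at B3LYP-D3(BJ)/def2-TZVP it is -67.0 kcal/mol: the reaction energy shifts by +9.2 kcal/mol.

Among the 393 steps counted for this class, the median shift is +7.1 kcal/mol, with eight of ten between +5.3 kcal/mol and +9.3 kcal/mol; this step, one of those counted, lies inside that span.

As to a further step of the class, the reaction energy at B3LYP-D3(BJ)/def2-TZVP is estimated as the one at B3LYP-D3(BJ)/def2-SVP plus 7.1 kcal/mol, usually to within 2.2 kcal/mol (how far that span reaches from its median); the margin tells how well the one level can stand in for the other in this class, not how accurate either is.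

Worked on this step, -76.2 kcal/mol plus 7.1 kcal/mol makes -69.1 kcal/mol; at B3LYP-D3(BJ)/def2-TZVP the calculation gives -67.0 kcal/mol; the difference, 2.1 kcal/mol, is inside the margin; the rule aside, 9.2 kcal/mol separates the value at B3LYP-D3(BJ)/def2-SVP from the value at B3LYP-D3(BJ)/def2-TZVP.

How often such an estimate holds was counted on some computed cases of the class; for further cases it may hold less often.

B3LYP-D3(BJ)/def2-TZVP puts this step's reaction energy too high: on the same geometries ωB97M-V/def2-TZVP gives -77.4 kcal/mol.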